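One bond has to be made in `C/[N:3]=[C:9](\C(F)(F)F)[CH-:1][N+:6]#[C:4]c1ccccc1Cl>>C[n:3]1[c:9](C(F)(F)F)[cH:1][n:6][c:4]1-c1ccccc1Cl`, namely C4-N3, and no bond has to be broken. The reactant is an open chain. N3 carries the methyl group and is double-bonded to C9; C9 carries the trifluoromethyl group and is joined to C1; C1 bears a hydrogen and the formal negative charge; N6 bears the formal positive charge and is triple-bonded to C4; and C4 carries the chlorophenyl group. Read from N3, the chain runs through C9, C1 and N6 to C4, so the new bond joins its two ends. In the drawn product, C9-N3 drops to a single bond, C1-C9 rises to a double bond, and C4-N6, triple in the reactant, is drawn double. The methyl group stays on N3, the trifluoromethyl group on C9 and the chlorophenyl group on C4, and C1 keeps its hydrogen. The imidazole of the product is a five-membered ring. The step drawn here, read from left to right, is a ring closure of a C-imidoyl nitrile ylide to an imidazole.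

The saddle point of this closure and the minima on both sides were optimised at B3LYP-D3(BJ)/def2-SVP in the gas phase, and every other level here is a single point on those geometries. How high is the barrier to forming C4-N3? How far does its value differ from one level to the next? Unless something else is named, an energy here is an electronic energy at B3LYP-D3(BJ)/def2-SVP in the gas phase and a barrier is counted from the reactant at its lowest located minimum.

The geometry's own level carries a dispersion term: at B3LYP-D3(BJ)/def2-SVP, in electronic energy, the D3(BJ) dispersion term lowers the barrier, counted from the reactant at its lowest located minimum, by 1.4 kcal/mol. The next two levels share one functional and differ in basis set. In electronic energy in the gas phase, the change from B3LYP-D3(BJ)/def2-SVP to M06-2X/6-31G(d)//B3LYP-D3(BJ)/def2-SVP moves the barrier, counted from the reactant at its lowest located minimum, by 0.4 kcal/mol: the two values count as about the same. For the second of these, in electronic energy in the gas phase, the change from B3LYP-D3(BJ)/def2-SVP to M06-2X/def2-TZVP//B3LYP-D3(BJ)/def2-SVP moves the barrier, counted from the reactant at its lowest located minimum, by 0.9 kcal/mol: the two values count as about the same. Two further levels use the basis set of the geometry's own level. For the first, in electronic energy in the gas phase, the change from B3LYP-D3(BJ)/def2-SVP to PBE0-D3(BJ)/def2-SVP//B3LYP-D3(BJ)/def2-SVP moves the barrier, counted from the reactant at its lowest located minimum, by 0.1 kcal/mol: the two values count as about the same. For the second, in electronic energy in the gas phase, the change from B3LYP-D3(BJ)/def2-SVP to ωB97X-D/def2-SVP//B3LYP-D3(BJ)/def2-SVP moves the barrier, counted from the reactant at its lowest located minimum, by 0.0 kcal/mol: the two values count as about the same.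

For the closure of C4-N3 itself, level after level on the same structures (the saddle point and the minima on both sides, from B3LYP-D3(BJ)/def2-SVP), the barrier in electronic energy above the reactant at its lowest located minimum in the gas phase reads 1.1 kcal/mol at B3LYP-D3(BJ)/def2-SVP, 2.5 kcal/mol at B3LYP/def2-SVP, 1.5 kcal/mol at M06-2X/6-31G(d), 2.0 kcal/mol at M06-2X/def2-TZVP, 1.2 kcal/mol at PBE0-D3(BJ)/def2-SVP and 1.1 kcal/mol at ωB97X-D/def2-SVP.

What energy separates the open chain from the imidazole at each level? The reaction energies take the same order of levels. The geometry's own level gives a -61.9 kcal/mol reaction energy at B3LYP-D3(BJ)/def2-SVP in the gas phase, in electronic energy, between the reactant and the product, each at its lowest located minimum. Next stands a -58.5 kcal/mol reaction energy at B3LYP/def2-SVP//B3LYP-D3(BJ)/def2-SVP in the gas phase, in electronic energy, between the reactant and the product, each at its lowest located minimum. The pair of levels with one functional gives a -69.3 kcal/mol reaction energy at M06-2X/6-31G(d)//B3LYP-D3(BJ)/def2-SVP in the gas phase, in electronic energy, between the reactant and the product, each at its lowest located minimum and a -66.6 kcal/mol reaction energy at M06-2X/def2-TZVP//B3LYP-D3(BJ)/def2-SVP in the gas phase, in electronic energy, between the reactant and the product, each at its lowest located minimum. The remaining two levels give a -68.6 kcal/mol reaction energy at PBE0-D3(BJ)/def2-SVP//B3LYP-D3(BJ)/def2-SVP in the gas phase, in electronic energy, between the reactant and the product, each at its lowest located minimum and a -71.7 kcal/mol reaction energy at ωB97X-D/def2-SVP//B3LYP-D3(BJ)/def2-SVP in the gas phase, in electronic energy, between the reactant and the product, each at its lowest located minimum.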